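In `C[C:1](=O)[O:9]/[C:6](C)=[C:3](/C(F)(F)F)[C:7](C(F)(F)F)=[O:4]>>C[C:1](=O)[O:4]/[C:7](C(F)(F)F)=[C:3](/C(F)(F)F)[C:6](C)=[O:9]`, O4-C1 forms and O9-C1 breaks. As drawn, from left to right, this step is a 1,5-shift of an acyl group between the two oxygens of an enol ester of a 1,3-dicarbonyl compound. C1 is the carbonyl carbon of an acetyl group: it bears a methyl group and a doubly bonded oxygen atom, and in the reactant its third bond runs to O9. O9 is the enol oxygen on C6, which also bears a methyl group and is doubly bonded to C3. C3 carries a trifluoromethyl group and is singly bonded to C7. C7 is the carbonyl carbon of a trifluoromethyl ketone: it bears the second trifluoromethyl group and is doubly bonded to O4. As drawn, O9 and C7 stand cis across the double bond between C3 and C6. The five atoms O9, C6, C3, C7 and O4 make an open chain, with the acetyl group on one end and a carbonyl oxygen on the other. Reactant and product are neutral isomers. C1 keeps its methyl group and its carbonyl oxygen. C7-C3 rises to a double bond and C3-C6 drops to a single bond; C6-O9 rises to a double bond and O4-C7 drops to a single bond. The product is thus an enol ester on the other oxygen: O4 bears the acetyl group, C7 is an enol carbon with its trifluoromethyl group, and C6 is the carbonyl carbon of a methyl ketone. On geometries from B3LYP-D3(BJ)/def2-SVP throughout: electronic energies in the gas phase, with barriers from the reactant at its lowest located minimum. The barrier of this step: 11.6 kcal/mol at B3LYP/def2-SVP; 11.4 kcal/mol at B3LYP-D3(BJ)/def2-SVP; the move, -0.2 kcal/mol. Over 208 steps of the class, computed alike, that change has a median of -0.1 kcal/mol; its middle eight tenths run from -1.8 kcal/mol to +0.3 kcal/mol: this step lies inside that span. The class's median move, -0.1 kcal/mol, is small: what counts on a next step of this class computed alike is the allowance: the barrier at B3LYP/def2-SVP with the median added came within 1.7 kcal/mol of the barrier at B3LYP-D3(BJ)/def2-SVP in eight of ten or more of these steps. On this step itself 11.6 kcal/mol with the median added gives 11.5 kcal/mol, 0.1 kcal/mol from the 11.4 kcal/mol at B3LYP-D3(BJ)/def2-SVP: within that allowance; taken as it is, the barrier at B3LYP/def2-SVP misses that at B3LYP-D3(BJ)/def2-SVP by 0.2 kcal/mol; this step is one of the 208 steps counted.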